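`O=C1CC[N+:6](=[CH2:1])[N-:2]1.C[C:4]#[C:8]C(F)F`

Two bonds have to be made in this step, C1-C8 and N2-C4: `O=C1CC[N+:6](=[CH2:1])[N-:2]1.C[C:4]#[C:8]C(F)F>>C[C:4]1=[C:8](C(F)F)[CH2:1][N:6]2CCC(=O)[N:2]21`. None has to be broken outright. C1-N6 drops to a single bond, and C8-C4, drawn as a triple bond on the left, is drawn as a double bond on the right.

The step drawn here, read from left to right, is a 1,3-dipolar cycloaddition of an azomethine imine to an alkyne.

Take the partners one at a time. The molecule `[CH2:1]=[N+:6]1CCC(=O)[N-:2]1` holds a five-membered ring with a carbonyl group and two methylene groups in it. Its two ring nitrogens, N2 and N6, are joined to each other. N6 carries the formal plus charge and the double bond out to the methylene carbon C1, while N2 carries the formal minus charge and stands next to the carbonyl carbon. In `C[C:4]#[C:8]C(F)F` you have two alkyne carbons: C4 bears a methyl group and C8 bears a difluoromethyl group.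

Now follow the atoms round, and you will see what the new bonds do: C1, N6, N2, C4, C8, and back to C1. The product `C[C:4]1=[C:8](C(F)F)[CH2:1][N:6]2CCC(=O)[N:2]12` has two five-membered rings sharing a nitrogen-nitrogen bond. In it, C4 keeps its methyl group, C8 keeps its difluoromethyl group, and C1 has become a ring methylene. The drawing shows no formal charge left on N2 or N6.

What stays open? The path itself, and that is what you and I walk next, from the reactant end onward. From here on, unless the sentence names something else, read every energy as electronic energy at B3LYP-D3(BJ)/def2-SVP in the gas phase and every barrier as measured from the complex of the two partners. By bond order is meant the Wiberg bond order in the IAO basis.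

Where does the transition state lie? The transition state lies at 37% of the stretch of the path in which the bonds change.

Look at C1-C8 and N2-C4 at that point. How long are they, and how high is the energy? At 37% of the stretch of the path in which the bonds change, the electronic energy at B3LYP-D3(BJ)/def2-SVP in the gas phase is 15.4 kcal/mol above the complex of the two partners, with C1-C8 at 2.16 Å (bond order 0.34), N2-C4 at 2.35 Å (0.23).

How high is the barrier, then? The climb comes out as a 15.4 kcal/mol barrier at B3LYP-D3(BJ)/def2-SVP in the gas phase, in electronic energy, above the complex of the two partners, and beside it stands a 16.9 kcal/mol barrier at ωB97M-V/def2-TZVP//B3LYP-D3(BJ)/def2-SVP in the gas phase, in electronic energy, above the complex of the two partners.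

Is this transition state early or late? Early or late is judged here by the bond orders: on average the two forming bonds have come 27% of their way at the transition state (early under 40%, late over 60%), which makes it early; the place on the way, in per cent of the stretch, is a second measure.

Along the path the bonds change in one stage.

Now take C1-C8 and N2-C4 once again, on the product side of the stretch. How long are they there? At 97% of the stretch of the path in which the bonds change, the electronic energy at B3LYP-D3(BJ)/def2-SVP in the gas phase is 29.3 kcal/mol below the complex of the two partners, with C1-C8 at 1.54 Å (bond order 0.97), N2-C4 at 1.51 Å (0.99).

Mark this: the point at 97% of that stretch is not the path's end: its energy stands 20.7 kcal/mol above the minimum at the product end of the path. The step as a whole has a reaction energy of -50.0 kcal/mol at B3LYP-D3(BJ)/def2-SVP in the gas phase, in electronic energy, between the minima at the two ends of the path.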